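Bonds to make in `c1ccc(C[N:8]=[N+:5]=[N-:7])cc1.FC(F)(F)[C:4]#[CH:9]>>FC(F)(F)[c:4]1[n:7][n:5][n:8](Cc2ccccc2)[cH:9]1`: N8-C9 and N7-C4, two new ones, with none to break. Reading the drawing: N8 carries the benzyl group through its methylene carbon, N5 is the central nitrogen with the formal plus charge, and N7 is the terminal nitrogen with the formal minus charge. On the other partner, C4 carries the trifluoromethyl group and C9 carries the one hydrogen. So the benzyl-bearing nitrogen goes to the hydrogen-bearing carbon, and the terminal nitrogen goes to the carbon with the trifluoromethyl group. Going round the ring of the product from C4: N7, N5, N8, C9. The drawn product ring has five atoms. C9-C4 is the triple bond of the starting alkyne and N5-N7 is drawn double in the azide; both end up as ring bonds in the product. As drawn, from left to right, this step is a 1,3-dipolar cycloaddition of an azide to an alkyne.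

The saddle point and the minima on both sides were optimised at B3LYP-D3(BJ)/def2-SVP in the gas phase, and those structures stay put for everything below. Every other level here is a single point on them. Open questions for later me: how high is the barrier at the optimising level, what do the other two levels give for this same saddle point, what do they give for the reaction energy, and how far does each barrier stand from the optimising level's value?

For the energies, unless something else is named, an energy here is an electronic energy at B3LYP-D3(BJ)/def2-SVP in the gas phase and a barrier is counted from the separated molecules. The starting figure for this saddle point is a 10.6 kcal/mol barrier above the separated molecules, in electronic energy at B3LYP-D3(BJ)/def2-SVP in the gas phase. Swapping the basis set on the same structures, the calculation has a 9.9 kcal/mol barrier above the separated molecules, in electronic energy at B3LYP-D3(BJ)/6-31G(d)//B3LYP-D3(BJ)/def2-SVP in the gas phase. The third level differs in functional and basis set, and for this saddle point it gives a 15.7 kcal/mol barrier above the separated molecules, in electronic energy at ωB97X-D/6-311+G(d,p)//B3LYP-D3(BJ)/def2-SVP in the gas phase.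

Now the other end of the step, the ring product. The optimising level gives a -81.1 kcal/mol reaction energy between the separate, relaxed molecules of the two sides, in electronic energy at B3LYP-D3(BJ)/def2-SVP in the gas phase. Swapping the basis set, the figure is a -81.8 kcal/mol reaction energy between the separate, relaxed molecules of the two sides, in electronic energy at B3LYP-D3(BJ)/6-31G(d)//B3LYP-D3(BJ)/def2-SVP in the gas phase. The third level comes to a -82.2 kcal/mol reaction energy between the separate, relaxed molecules of the two sides, in electronic energy at ωB97X-D/6-311+G(d,p)//B3LYP-D3(BJ)/def2-SVP in the gas phase.

Back to the saddle point, and to the gap between each barrier and the figure at the optimising level, taken in the same order. Starting with the basis-set swap, set against B3LYP-D3(BJ)/def2-SVP, B3LYP-D3(BJ)/6-31G(d)//B3LYP-D3(BJ)/def2-SVP moves the barrier, counted from the separated molecules, by 0.7 kcal/mol: the two values count as about the same; both barriers are in electronic energy in the gas phase. And for the third level, set against B3LYP-D3(BJ)/def2-SVP, ωB97X-D/6-311+G(d,p)//B3LYP-D3(BJ)/def2-SVP raises the barrier, counted from the separated molecules, by 5.1 kcal/mol; both barriers are in electronic energy in the gas phase.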